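Which bonds have to be made and broken in `O[CH:6]=[O:8].C=[CH:4][NH:3]N>>C=[CH:4][O:8][C@@H:6](O)[NH:3]N`?

Two bonds have to be made, N3-C6 and C4-O8, and one has to break, N3-C4, while C6-O8 drops to a single bond. What is called its class here: steps of two public data sets, computed anew, whose bonds form, break and change in order between the same elements and in the same pattern as this one's.

Start with the two molecules as drawn. The one on the left is formic acid. Its carbon, C6, carries one hydrogen, a hydroxyl group and the doubly bonded oxygen O8. The other molecule is vinylhydrazine, a hydrazine with a vinyl group on one nitrogen. That nitrogen is N3, which bears one hydrogen and is joined on one side to a terminal amino nitrogen and on the other to C4. C4 is the inner carbon of the vinyl group: it bears one hydrogen and is doubly bonded to a terminal methylene carbon. Neither molecule carries a formal charge.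

Each reactant brings one of the bonds that change: vinylhydrazine brings N3-C4, and formic acid brings C6-O8. The two new bonds cross between the molecules, joining N3 to C6 and C4 to O8. At the saddle point the reacting atoms N3, C4, O8 and C6 form a ring of four atoms. The hydroxyl group on C6, the terminal amino group on N3 and the carbon-carbon double bond of the vinyl group keep their bonds, and every hydrogen stays on the atom that carries it in the reactants.

The product is a single neutral molecule with a vinyl ether link at O8. Its C6 now bears hydrogen, the hydroxyl group, O8 and N3, all by single bonds, and is drawn with a defined configuration.

Gas phase, electronic energies, barriers from the separated molecules; the geometries come from B3LYP-D3(BJ)/def2-SVP. -0.7 kcal/mol: by so much this step's barrier moves from M06-2X/def2-TZVP, 61.2 kcal/mol, to ωB97M-V/def2-TZVP, 60.5 kcal/mol. In its class, 121 steps computed alike, the same change comes to -1.0 kcal/mol in the median and to between -2.4 kcal/mol and -0.1 kcal/mol in eight of ten: this step lies inside that span. A next step of this class computed alike: its barrier at M06-2X/def2-TZVP plus the class's median, give or take 1.4 kcal/mol, is what to expect at ωB97M-V/def2-TZVP: it held in eight of ten or more of these steps. This step's own sum, 60.2 kcal/mol, misses its barrier at ωB97M-V/def2-TZVP by 0.3 kcal/mol: within the allowance; without the median added the miss is 0.7 kcal/mol; this step is itself among the 121 steps counted.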